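`C=[C:8](/[C:7](C)=[CH:6]\C)[CH:3](N)[NH2:5]`

Two amino groups and one hydrogen sit on C3, and its neighbour C8 carries a methylene end, in the step `C=[C:8](/[C:7](C)=[CH:6]\C)[CH:3](N)[NH2:5]>>[H]/[N:5]=[CH:3]\N.C=[C:8]=[C:7](C)[CH2:6]C`. In this step, as in every member of its class, a carbon-hydrogen bond forms, a carbon-carbon bond breaks, a hydrogen-nitrogen bond breaks, a carbon-carbon single bond becomes a double bond, a carbon-nitrogen single bond becomes a double bond and a carbon-carbon double bond becomes a single bond; the members are steps that start from one molecule, all from two public data sets and recomputed here. Of a structure only the changing bonds, and which of them have an atom in common, decide on membership; 10 non-hydrogen atoms is the largest member's size. The starting molecule is a diene, and the carbon bearing both nitrogens hangs on its inner carbon C8. Along the chain, C7 carries a methyl group and is double-bonded to C6, which carries a methyl group and one hydrogen. N5 is one of the two amino nitrogens, and H5 is one of its two hydrogens. That hydrogen crosses to the far end of the diene: N5-H5 breaks and C6-H5 forms. In the same step C3-C8 breaks, and the molecule comes apart into two. C3-N5 rises to a double bond, C8-C7 rises to a double bond and C7-C6 drops to a single bond. At the saddle point the reacting atoms form a ring of six atoms, H5 among them. One product is formamidine, `[H]/[N:5]=[CH:3]\N`, with a new double bond between C3 and N5. The other is the allene `C=[C:8]=[C:7](C)[CH2:6]C`, in which C8 stands between two double bonds and C6 bears two hydrogens. Counted from the minimum at the reactant end of the path: electronic energies, gas phase, geometries from B3LYP-D3(BJ)/def2-SVP throughout. This step's barrier reads 55.5 kcal/mol at B3LYP/def2-SVP and 55.0 kcal/mol at B3LYP-D3(BJ)/def2-SVP, a move by -0.5 kcal/mol. The class's own record, 62 steps computed alike: a median move of -0.8 kcal/mol, eight of ten from -1.5 kcal/mol to -0.2 kcal/mol: this step lies inside that span. What carries over to a next step computed alike is the barrier at B3LYP/def2-SVP plus the class's median, with an allowance of 0.7 kcal/mol, as an estimate of the barrier at B3LYP-D3(BJ)/def2-SVP: it held in eight of ten or more of these steps. Left as it stands, this step's 55.5 kcal/mol at B3LYP/def2-SVP lies 0.5 kcal/mol from its barrier at B3LYP-D3(BJ)/def2-SVP; once the median is added the distance is 0.3 kcal/mol (the sum: 54.7 kcal/mol): within the allowance. The 62 steps counted include this step.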